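What has to be known before any energy means anything? To begin with, what stands where. The step as drawn is `CO[C:9]([CH:5]=[CH2:8])=[CH2:1].CO/[CH:2]=[CH:3]/C=O>>CO[C:9]1=[CH:5][CH2:8][C@H:3](C=O)[C@@H:2](OC)[CH2:1]1`. C9 carries a methoxy group and is bonded to both C1 and C5, and C5 is bonded to C8. In the second molecule, C2 carries a methoxy group, C3 carries a formyl group, and C2 and C3 are joined by a double bond.

Which bonds have to change? C8-C3 forms and C1-C2 forms, and the product contains a six-membered ring of C9, C5, C8, C3, C2 and C1. C5-C9 rises to a double bond, while C8-C5, C9-C1 and C3-C2 each drop to a single bond. The methoxy group on C9 now stands on the ring's double bond.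

The step drawn here, read from left to right, is a Diels-Alder reaction.

Where does the geometry come from? The saddle point and the minima on both sides were optimised at B3LYP-D3(BJ)/def2-SVP, the geometry's own level, and every other level here is a single point on those geometries. The calculation locates an exo saddle point, with the formyl group as the reference group, and there the reacting atoms form a ring of six atoms.

A barrier belongs to a level, so a sceptic has to ask: how high is it at each level, and how far apart do the levels put it? Unless the sentence names something else, read every energy as electronic energy at B3LYP-D3(BJ)/def2-SVP in the gas phase and every barrier as measured from the separated molecules.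

The starting number is a 15.4 kcal/mol barrier at B3LYP-D3(BJ)/def2-SVP in the gas phase, in electronic energy, above the separated molecules. What does a single point with another functional give? The calculation arrives at a 17.3 kcal/mol barrier at PBE0-D3(BJ)/def2-TZVP//B3LYP-D3(BJ)/def2-SVP in the gas phase, in electronic energy, above the separated molecules. A third functional then has to be tried, and it comes with a 21.1 kcal/mol barrier at ωB97X-D/6-311+G(d,p)//B3LYP-D3(BJ)/def2-SVP in the gas phase, in electronic energy, above the separated molecules. A final single point, on another basis set, brings a 23.1 kcal/mol barrier at ωB97X-D/def2-TZVP//B3LYP-D3(BJ)/def2-SVP in the gas phase, in electronic energy, above the separated molecules.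

What about the far end of the path, the product against the two reactants? The geometry's own level places the whole step at a reaction energy of -36.2 kcal/mol at B3LYP-D3(BJ)/def2-SVP in the gas phase, in electronic energy, between the separate, relaxed molecules of the two sides. The first single point gives a reaction energy of -39.1 kcal/mol at PBE0-D3(BJ)/def2-TZVP//B3LYP-D3(BJ)/def2-SVP in the gas phase, in electronic energy, between the separate, relaxed molecules of the two sides. Next comes a reaction energy of -38.6 kcal/mol at ωB97X-D/6-311+G(d,p)//B3LYP-D3(BJ)/def2-SVP in the gas phase, in electronic energy, between the separate, relaxed molecules of the two sides. The final single point brings a reaction energy of -36.4 kcal/mol at ωB97X-D/def2-TZVP//B3LYP-D3(BJ)/def2-SVP in the gas phase, in electronic energy, between the separate, relaxed molecules of the two sides.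

One question remains for the barrier: how large is each difference, and in which direction, when the geometry's own level serves as the yardstick? Taking the levels in the same order, with B3LYP-D3(BJ)/def2-SVP as the reference, PBE0-D3(BJ)/def2-TZVP//B3LYP-D3(BJ)/def2-SVP gives a barrier, counted from the separated molecules, that is 1.9 kcal/mol higher, in electronic energy in the gas phase. For the next level, with B3LYP-D3(BJ)/def2-SVP as the reference, ωB97X-D/6-311+G(d,p)//B3LYP-D3(BJ)/def2-SVP gives a barrier, counted from the separated molecules, that is 5.7 kcal/mol higher, in electronic energy in the gas phase. And for the final level, with B3LYP-D3(BJ)/def2-SVP as the reference, ωB97X-D/def2-TZVP//B3LYP-D3(BJ)/def2-SVP gives a barrier, counted from the separated molecules, that is 7.7 kcal/mol higher, in electronic energy in the gas phase.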